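Let us start with what the forecaster had on the board and what it lacked. It had the two drawn structures, `CO[C:9]1=[N:8][C:7](=O)[O:1]C1` and `CO[C:9]1([N:8]=[C:7]=O)C[O:1]1`, the list of bonds that change, and the method to be used. It had no energy, no distance and no bond order of the calculation.

We can read the same drawing. The reactant is a ring of five atoms. C9 carries the methoxy group and is double-bonded to N8. N8 is joined to the carbonyl carbon C7, and C7 is joined to the ring oxygen O1. A methylene group links O1 back to C9. In the product O1, that methylene carbon and C9 make a ring of three atoms, and an isocyanate group hangs on C9. C7-O1 breaks. C9-O1 forms. C9-N8 drops to a single bond, and C7-N8 rises to a double bond.

From this picture the forecaster reasoned that O1 would swing over from C7 to C9 while the carbamate unit unfolds into the isocyanate. It thought that the methoxy group should help C9 to take up the incoming oxygen. The forecaster argued that a comfortable five-membered ring would be traded for a three-membered ring and a cumulated isocyanate, so it expected a costly climb of the kind it linked with thermal rearrangements that build small rings. The forecaster judged that the product would lie above the reactant in energy, so it expected a transition state like the product. In that geometry it expected the breaking bond to be already stretched, and it expected the forming bond to be the tighter of the two.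

Now we turn to the optimised saddle point, where the reacting atoms form a ring of four atoms, and we begin with the geometry. For the new bond to the oxygen we find C9-O1 measuring 1.93 Å at the transition state, on its way to C9-O1 measuring 1.41 Å at the product end of the path. On this distance, the blind forecast of 1.95 Å for C9-O1 at the transition state is 0.02 Å longer than the calculated value and counts as a hit. The bond that opens starts with C7-O1 measuring 1.39 Å at the reactant end of the path, and the saddle point has C7-O1 measuring 2.16 Å at the transition state. The forecast of 2.05 Å for C7-O1 is 0.11 Å shorter than the calculated value and counts as a hit.

Next we ask how far each bond has come electronically. A word on conventions: the charges are IAO charges and the bond orders are of Wiberg's kind, in the IAO basis, at B3LYP-D3(BJ)/def2-SVP. In these terms C7-O1 stands at 80% of its change in bond order at the transition state, while C9-O1 stands at 40% of its change in bond order. The two bonds at nitrogen show a C9-N8 bond order of 1.15 and a C7-N8 bond order of 1.60. For the migrating oxygen the calculation has a charge of -0.36 e on O1 at the reactant end of the path and a charge of -0.57 e on O1 at the transition state. Averaging over the pair, the two forming and breaking bonds have made 60% of their change in bond order on average. As to where the saddle point sits on the path, the blind forecast that the transition state would be late does not hold: the saddle point is central.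

What remains is the height. Before we write it down: energies are given in electronic energy at M06-2X/def2-TZVP//B3LYP-D3(BJ)/def2-SVP in the gas phase, unless something else is named, and a barrier is counted from the minimum at the reactant end of the path. The product end comes with a 32.7 kcal/mol reaction energy in electronic energy between the minima at the two ends of the path at M06-2X/def2-TZVP//B3LYP-D3(BJ)/def2-SVP in the gas phase. The climb to the saddle point comes out as a barrier of 62.1 kcal/mol in electronic energy above the minimum at the reactant end of the path at M06-2X/def2-TZVP//B3LYP-D3(BJ)/def2-SVP in the gas phase. Set against that number, the blind forecast of 42.0 kcal/mol for the barrier in electronic energy above the minimum at the reactant end of the path at M06-2X/def2-TZVP//B3LYP-D3(BJ)/def2-SVP in the gas phase lies 20.1 kcal/mol under the calculated value.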